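Reaction to work through: `COC(C)(C)[CH:8]=[O+:3][BH3-:6]>>COC(C)(C)[CH2:8][O:3][BH2:6]`. Reading the groups off the drawing first. C8 carries one hydrogen and sits next to a quaternary carbon that bears two methyl groups and a methoxy group. C8 is double-bonded to O3, and O3 is bonded to B6, the boron. B6 carries three hydrogens, H6 among them. The reactant is an aldehyde with borane attached at its carbonyl oxygen, and the drawing puts a formal positive charge on O3 and a formal negative charge on B6. H6 moves from boron to carbon: H6-C8 forms, B6-H6 breaks, and C8-O3 drops to a single bond. The product has no formal charges: it is an alkoxyborane in which C8 now bears two hydrogens and B6 bears two, with O3 the link between carbon and boron.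

A card (the numbers of one class's reactions, counted together) of this reaction's class rests on 44 reactions that we have computed ourselves; each is, as drawn, a hydride shift from boron to carbon in the Lewis adduct of a borane and a carbonyl compound; they all start from the adduct of formaldehyde, an aldehyde whose formyl group stands on a saturated carbon, methyl glyoxylate, or a ketone, and borane or dimethylborane, and have their barrier counted from that adduct, not from the free reactants. A barrier counts from the minimum at the reactant end of the path; all energies are electronic, at ωB97M-V/def2-TZVP//B3LYP-D3(BJ)/def2-SVP in the gas phase. On the card the middle eight tenths of the barriers run from 11.0 kcal/mol to 14.8 kcal/mol, around a median of 13.2 kcal/mol. The card checks itself: one member is left out and estimated by the median of the rest, and so each in turn; the mean miss is 1.1 kcal/mol, and for 82% of the members the estimate comes within two kcal/mol. Left out in its turn, this reaction is given 13.2 kcal/mol. 13.1 kcal/mol is the barrier from this reaction's own calculation. Held against the range that eight in ten of the card's barriers fill, this barrier lies inside it. By 0.1 kcal/mol the estimate is too high: a miss smaller than the card's mean error, 1.1 kcal/mol. At the saddle point, the card has H6-C8 between 1.95 Å and 2.12 Å in eight of ten reactions and estimates 2.06 Å; calculated: 2.07 Å; the card has B6-H6 between 1.24 Å and 1.26 Å in eight of ten reactions and estimates 1.24 Å; calculated: 1.25 Å.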